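In `C[C:9](=[O:2])[CH:3]=[C:4]=[O:10]` a methyl group sits on C9, which carries the carbonyl oxygen O2. C9 is joined through C3, which bears one hydrogen, to the ketene carbon C4 with its terminal oxygen O10. In `C[C:7]#[C:1]SC` the alkyne carbon C1 carries the methylthio group and C7 a methyl group.

Which bonds must appear? O2-C7 forms and C4-C1 forms, with no bond marked as breaking. The product `CS[c:1]1[c:7](C)[o:2][c:9](C)[cH:3][c:4]1=[O:10]` holds a ring of six atoms in which O2 is the ring oxygen, while O10 stays outside the ring on C4.

How high would the climb be, judged from the structures alone? The forecaster reasoned that the ketene carbon is the electrophilic site and would pair best with the nucleophilic end of the alkyne. It reasoned that the sulfur lone pair pushes density to the remote carbon, so that C7 should be that end. The pairing drawn, C1 to C4, was thought to be the less natural one, and the forecaster expected it to cost something in the barrier. The forecaster judged the thioether only a moderate donor, so the penalty should stay limited. Bending the linear alkyne was expected to add to the cost. For the reaction energy the forecaster argued that a high-energy ketene and a triple bond would be traded for two sigma bonds and a conjugated ring, which should release much energy.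

A convention is needed before any value: what follows is electronic energy at ωB97M-V/def2-TZVP on geometries from B3LYP-D3(BJ)/def2-SVP in the gas phase wherever nothing else is named, with each barrier counted from the separated molecules.

With that settled, the saddle point stands as a 21.2 kcal/mol barrier in electronic energy above the separated molecules at ωB97M-V/def2-TZVP//B3LYP-D3(BJ)/def2-SVP in the gas phase. The blind forecast of 28.0 kcal/mol for the barrier in electronic energy above the separated molecules at ωB97M-V/def2-TZVP//B3LYP-D3(BJ)/def2-SVP in the gas phase was 6.8 kcal/mol too high.

The product side comes out as a -57.1 kcal/mol reaction energy in electronic energy between the separate, relaxed molecules of the two sides at ωB97M-V/def2-TZVP//B3LYP-D3(BJ)/def2-SVP in the gas phase. On this quantity, the blind forecast of -52.0 kcal/mol for the reaction energy in electronic energy between the separate, relaxed molecules of the two sides at ωB97M-V/def2-TZVP//B3LYP-D3(BJ)/def2-SVP in the gas phase was 5.1 kcal/mol too high.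

From where else can the same saddle point be counted? The two partners form a complex on the way, and from there the calculation has a 26.5 kcal/mol barrier in electronic energy above the complex of the two partners at ωB97M-V/def2-TZVP//B3LYP-D3(BJ)/def2-SVP in the gas phase. At the level of the geometries themselves, counted from the complex of the two partners the barrier in electronic energy at B3LYP-D3(BJ)/def2-SVP in the gas phase is 7.3 kcal/mol higher than counted from the separated molecules. One caution: in a basis of this size each partner borrows the other's basis functions once the two are close, which lowers the complex and the transition state by a few kcal/mol against the separated molecules (basis-set superposition).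

What do other levels make of the same geometries? Side by side, the barrier in electronic energy above the separated molecules in the gas phase, always with the saddle point and the minima on both sides as optimised at B3LYP-D3(BJ)/def2-SVP, comes to 13.1 kcal/mol at B3LYP-D3(BJ)/def2-SVP, 20.9 kcal/mol at M06-2X/6-311+G(d,p), 18.6 kcal/mol at M06-2X/6-31G(d), 12.9 kcal/mol at PBE0-D3(BJ)/def2-SVP and 21.2 kcal/mol at ωB97M-V/def2-TZVP. Against the geometry's own level, going from B3LYP-D3(BJ)/def2-SVP to M06-2X/6-311+G(d,p)//B3LYP-D3(BJ)/def2-SVP, in electronic energy in the gas phase, raises the barrier, counted from the separated molecules, by 7.9 kcal/mol. With the other hybrid in the same basis, going from B3LYP-D3(BJ)/def2-SVP to PBE0-D3(BJ)/def2-SVP//B3LYP-D3(BJ)/def2-SVP, in electronic energy in the gas phase, moves the barrier, counted from the separated molecules, by 0.2 kcal/mol, which counts as about the same.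

What does a surrounding medium do? For the one solvent, going from the gas phase to the SMD (solvation model based on density) continuum model of toluene at B3LYP-D3(BJ)/def2-SVP, in electronic energy, raises the barrier, counted from the separated molecules, by 1.7 kcal/mol. For the other, going from the gas phase to the SMD (solvation model based on density) continuum model of acetonitrile at B3LYP-D3(BJ)/def2-SVP, in electronic energy, raises the barrier, counted from the separated molecules, by 2.8 kcal/mol.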